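`CC(=O)[CH:3]=[N+:7]=[N-:5].C1CC[C:2](=[S:8])C1`

Question: what changes at the labelled atoms when the diazo compound meets the thiocarbonyl group, and where does this step stand in its class?

An acetyl group and one hydrogen sit on C3 of the diazo compound `CC(=O)[CH:3]=[N+:7]=[N-:5]`; C3 is doubly bonded to N7, which carries the formal positive charge and is doubly bonded to the terminal N5, which carries the formal negative charge. The other reactant, `C1CC[C:2](=[S:8])C1`, is a cyclopentane ring whose C2 carries S8 by a double bond, with a ring methylene group on each side of C2. The product side is the one molecule `CC(=O)[C@H:3]1[N:7]=[N:5][C:2]2(CCCC2)[S:8]1`. As drawn, from left to right, this step is a 1,3-dipolar cycloaddition of a diazo compound to a thiocarbonyl group.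

Two bonds form: C3-S8 and N5-C2. C3-N7 drops to a single bond, and S8-C2 drops to a single bond. The new ring has five atoms, C3, N7, N5, C2 and S8, with a double bond between N7 and N5 and no formal charge on either nitrogen. C3 now carries the acetyl group, its hydrogen, N7 and S8, and is drawn as a stereocentre. C2 now carries N5 and S8 beside its two methylene neighbours, and it is the atom shared by the new ring and the cyclopentane ring.

The energies are electronic, in the gas phase; the geometries come from B3LYP-D3(BJ)/def2-SVP and stay the same at both levels; by reaction energy is meant the difference between the separate, relaxed molecules of the two sides. The reaction energy of this step is -11.8 kcal/mol at B3LYP/def2-SVP, -20.7 kcal/mol at B3LYP-D3(BJ)/def2-SVP; that is a shift of -8.9 kcal/mol. In this class, with 71 steps counted, the median shift is -8.1 kcal/mol, with eight of ten between -9.5 kcal/mol and -6.2 kcal/mol; this step, one of those counted, lies inside that span. For a further step in this class, the reaction energy at B3LYP-D3(BJ)/def2-SVP is estimated as the one at B3LYP/def2-SVP less 8.1 kcal/mol, usually to within 1.9 kcal/mol, as far as that span reaches from the median; the margin tells how well the one level can stand in for the other in this class, not how accurate either is. This step by the rule: -11.8 kcal/mol less 8.1 kcal/mol comes to -19.9 kcal/mol, against -20.7 kcal/mol at B3LYP-D3(BJ)/def2-SVP, a gap of 0.8 kcal/mol, inside the margin.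

How often such an estimate holds was counted on some computed cases of the class; for further cases it may hold less often.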